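What could the forecaster see, and what not? It could see two structures, the bonds marked to change, the level and the medium; it could see no energy, no length and no bond order from the calculation. The step as drawn is `CCC[N+:6]#[C-:7].CO[c:1]1[n:9][n:3][c:11](OC)[n:10][n:8]1>>CCC[N:6]=[C:7]1[C@:1]2(OC)[N:9]=[N:3][C@@:11]1(OC)[N:10]=[N:8]2`. The step drawn here, read from left to right, is a [4+1] cycloaddition of an isocyanide to a 1,2,4,5-tetrazine. Partner A is `[C-:7]#[N+:6]CCC`, which bears N6 and C7, and partner B is `CO[c:1]1[n:9][n:3][c:11](OC)[n:10][n:8]1`, which bears C1, N3, N8, N9, N10 and C11.

What does the drawing itself settle? In partner B, C1 and C11 are linked through N9 and N3 on one side and through N8 and N10 on the other, and each of these two carbons bears a methoxy group. In partner A the terminal carbon C7 carries the formal negative charge and is bound to N6, which carries the formal positive charge and the propyl chain. Two bonds form, C7-C1 and C7-C11. The drawn product has C7 bridging C1 and C11 and doubly bound to N6, with N3-N9 and N8-N10 as double bonds. The drawing leaves open how high the climb is, how long the two new bonds are at the saddle point, and how far they have come there.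

The forecaster pictured C7 as a carbene surrogate that could bond to two centres in one event. It reasoned that the lone pair of C7 should seek the two ring carbons as the sites of lowest electron density. The forecaster thought that the methoxy groups on those carbons would blunt their electrophilicity and raise the barrier. Turning the planar ring into a bicyclic skeleton should demand substantial bonding before the system commits, and the forecaster judged the transition state to be central. The forecaster expected the lone pair of C7 to attack first, and it reasoned that C7-C1 should be appreciably the shorter bond at the saddle point. The closure to C11 should trail as the empty orbital of C7 engages that carbon. The forecaster guessed a value for the barrier and one for each of the two lengths.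

Now the calculation. Any energy needs a convention: unless something else is named, an energy here is an electronic energy at ωB97M-V/def2-TZVP on geometries from B3LYP-D3(BJ)/def2-SVP in the gas phase and a barrier is counted from the complex of the two partners. Which frontier orbitals face each other across the smallest gap? The gap from the HOMO of partner A to the LUMO of partner B at B3LYP-D3(BJ)/def2-SVP, 5.2 eV, is smaller than the gap from the HOMO of partner B to the LUMO of partner A at B3LYP-D3(BJ)/def2-SVP, 7.0 eV. The levels at that gap are the HOMO of partner A at -8.1 eV at B3LYP-D3(BJ)/def2-SVP and the LUMO of partner B at -2.9 eV at B3LYP-D3(BJ)/def2-SVP.

What does it cost to bring the two partners into their saddle-point shapes? The electronic distortion energy of partner B at B3LYP-D3(BJ)/def2-SVP in the gas phase, 40.4 kcal/mol, is larger than that of partner A, 0.5 kcal/mol. What comes back from the contact between them? The ledger has an electronic interaction energy of -24.4 kcal/mol between the two distorted partners at the transition state at B3LYP-D3(BJ)/def2-SVP in the gas phase. The 0.5 kcal/mol of electronic energy to distort partner A, the 40.4 kcal/mol of electronic energy to distort partner B and the electronic interaction energy of -24.4 kcal/mol between them add up to the barrier of 16.5 kcal/mol in electronic energy above the separated molecules at B3LYP-D3(BJ)/def2-SVP in the gas phase.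

Where do the two ends of the path stand relative to each other? The step carries a reaction energy of 8.9 kcal/mol at ωB97M-V/def2-TZVP//B3LYP-D3(BJ)/def2-SVP in the gas phase, in electronic energy, between the minima at the two ends of the path. How high, then, is the climb from the complex? The computed path has a 27.3 kcal/mol barrier at ωB97M-V/def2-TZVP//B3LYP-D3(BJ)/def2-SVP in the gas phase, in electronic energy, above the complex of the two partners. The blind forecast of 19.0 kcal/mol for the barrier in electronic energy above the complex of the two partners at ωB97M-V/def2-TZVP//B3LYP-D3(BJ)/def2-SVP in the gas phase lies 8.3 kcal/mol under the calculated value.

How long are the new bonds at the saddle point? The optimised structure has C7-C1 at 1.93 Å at the transition state. The forecast of 2.10 Å for C7-C1 is 0.17 Å longer than the calculated value. Next comes C7-C11 at 1.93 Å. The forecast of 2.50 Å for C7-C11 is 0.57 Å longer than the calculated value. The guess that C7-C1 would be appreciably the shorter bond does not hold: the two are equally long at the saddle point. For scale, the path ends with C7-C1 at 1.57 Å at the product end of the path and C7-C11 at 1.57 Å.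

A length is one measure, and a second has to be named: the bond orders are of Wiberg's kind, in the IAO basis, at B3LYP-D3(BJ)/def2-SVP. The saddle point has C7-C1 with a bond order of 0.44 at the transition state and C7-C11 with a bond order of 0.44. The nitrogen links of the ring show N8-N10 with a bond order of 1.65 and N3-N9 with a bond order of 1.57. On the side of C1 the ring has C1-N8 with a bond order of 1.11 and C1-N9 with a bond order of 1.15. On the side of C11 it has N10-C11 with a bond order of 1.11 and C11-N3 with a bond order of 1.14. The link inside partner A stands as C7-N6 with a bond order of 2.44. How far along is all this, counted from one end of the path to the other? On average the two forming bonds stand at 52% of their change in bond order. The blind forecast that the transition state would be central holds: the transition state is central.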